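In `C[N+:2]([BH-:7](c1ccco1)c1ccco1)=[CH2:1]>>C[N:2]([B:7](c1ccco1)c1ccco1)[CH3:1]`, H7-C1 is the new bond and B7-H7 is the bond that breaks. As drawn, from left to right, this step is a hydride shift from boron to carbon in the Lewis adduct of a borane and an imine. The step starts from the Lewis adduct of the borane and the imine, and the B-N bond stays; the saddle point and the path are computed here for that adduct alone, in the gas phase. The molecule on the left carries two formal charges, a plus on N2 and a minus on B7. N2 bears a methyl group, B7 and a double bond to C1, the methylene end of the imine. B7 is four-coordinate: it holds H7, N2 and two furan rings, each five-membered with one oxygen and each joined to boron through the ring carbon next to that oxygen. The molecule on the right is neutral as drawn, with no formal charge on any atom. C1-N2 drops to a single bond. C1 is now a methyl carbon with the former H7 among its three hydrogens, and N2 has three single bonds, to the two methyl carbons and to B7. B7 is three-coordinate on this side, bonded to N2 and to the two furan rings, and it carries no hydrogen. One set of geometries, optimised at B3LYP-D3(BJ)/def2-SVP, serves both levels; reaction energies are differences between the reactant and the product, each at its lowest located minimum; the comparison is of electronic energies in the gas phase. At B3LYP-D3(BJ)/def2-SVP this step's reaction energy is -32.2 kcal/mol; at B3LYP-D3(BJ)/def2-TZVP it is -30.1 kcal/mol, a shift of +2.1 kcal/mol. Among the 90 steps counted for this class, shifts run from +0.9 kcal/mol to +1.6 kcal/mol in eight cases of ten, with a median of +1.3 kcal/mol; among those counted, this step lies over that span. For a further step in this class, add 1.3 kcal/mol to the value at B3LYP-D3(BJ)/def2-SVP, and the result estimates that step's reaction energy at B3LYP-D3(BJ)/def2-TZVP, usually to within 0.4 kcal/mol, that span's farthest reach from its median; the margin is on the shift between the two levels alone, not on how accurate either level is. Worked on this step, -32.2 kcal/mol plus 1.3 kcal/mol makes -30.9 kcal/mol; the value computed at B3LYP-D3(BJ)/def2-TZVP is -30.1 kcal/mol, 0.8 kcal/mol away, outside the margin.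

How often such an estimate holds was counted on some computed cases of the class; for further cases it may hold less often.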